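`CNC(=O)c1c[cH:9][cH:6][cH:4][c:2]1[O:1][CH2:8][CH:3]=[CH2:10]`

O1 sits on ring carbon C2 and carries an allyl chain. The chain runs from O1 through C8 and C3 to C10, the end carbon of the alkene. One ring neighbour of C2 is C4, which bears only a hydrogen, and the other ring neighbour carries the methylamide group. The reaction as drawn is `CNC(=O)c1c[cH:9][cH:6][cH:4][c:2]1[O:1][CH2:8][CH:3]=[CH2:10]>>CNC(=O)C1=C[CH:9]=[CH:6][C@H:4]([CH2:10][CH:3]=[CH2:8])[C:2]1=[O:1]`. As drawn, from left to right, this step is a Claisen-type [3,3]-sigmatropic rearrangement of an allyl vinyl or allyl aryl ether, sulfide or amine. The drawing asks for one new bond and one lost bond: C4-C10 forms and O1-C8 breaks. C2-O1 rises to a double bond, C8-C3 rises to a double bond, and C3-C10 drops to a single bond. The ring gives up its benzene pattern, with C2 as a ketone carbon and C4 as a saturated carbon holding the allyl chain. The path studied here has a boat arrangement of the six atoms O1, C2, C4, C10, C3 and C8 at the transition state.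

The forecaster reasoned that losing the benzene ring would be the main cost of the step. It expected the boat shape to add to the barrier. It guessed a barrier from those two costs. The forecaster reasoned that O1-C8 would change ahead of C4-C10 since the carbonyl growing at C2 would help that bond break. The forecaster judged that the transition state would be central. The shift should run in a single stage through one cyclic transition state.

For the climb along the path, energies are given in electronic energy at B3LYP-D3(BJ)/def2-SVP in the gas phase and a barrier is counted from the minimum at the reactant end of the path, unless something else is named. By bond order is meant the Wiberg bond order in the IAO basis, by charge the IAO charge. Take O1-C8 and C4-C10: the point at 23% of the stretch of the path in which the bonds change has an electronic energy at B3LYP-D3(BJ)/def2-SVP in the gas phase of 24.7 kcal/mol above the minimum at the reactant end of the path, with 2.62 Å for C4-C10 (bond order 0.08), 1.84 Å for O1-C8 (0.61).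

Where does the transition state lie? The transition state is reached at 54% of the stretch of the path in which the bonds change. For the position of that point, the blind forecast that the transition state would be central holds: at the transition state the two forming and breaking bonds stand, on average, at 54% of their change in bond order; under 40% counts as early and over 60% as late, so it is central; the per cent of the stretch measures something else, the place on the way.

Do O1-C8 and C4-C10 change in one go, or one after the other? O1-C8 has made half of its change by 34% of the stretch of the path in which the bonds change, while C4-C10 has made half of its change by 67% of that stretch. O1-C8 is further along than C4-C10 at the transition state. The blind forecast that O1-C8 would change before C4-C10 along the path holds: along the path O1-C8 changes before C4-C10.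

How high is the climb? The calculation gives a barrier of 39.4 kcal/mol in electronic energy above the minimum at the reactant end of the path at ωB97M-V/def2-TZVP//B3LYP-D3(BJ)/def2-SVP in the gas phase. Beside it stands a barrier of 31.8 kcal/mol in electronic energy above the minimum at the reactant end of the path at B3LYP-D3(BJ)/def2-SVP in the gas phase. The blind forecast of 36.0 kcal/mol for the barrier in electronic energy above the minimum at the reactant end of the path at B3LYP-D3(BJ)/def2-SVP in the gas phase was 4.2 kcal/mol too high. On the shape of the path, the blind forecast that the path would run in one stage holds: the path has a single stage.

Now look again at C4-C10 and O1-C8: the point at 97% of the stretch of the path in which the bonds change has an electronic energy at B3LYP-D3(BJ)/def2-SVP in the gas phase of 19.1 kcal/mol above the minimum at the reactant end of the path, with 1.72 Å for C4-C10 (bond order 0.83), 2.59 Å for O1-C8 (0.02).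

At 97% of that stretch the path is not yet at its end: the energy there lies 11.4 kcal/mol above the minimum at the product end of the path. The step as drawn has a reaction energy that comes to 7.7 kcal/mol in electronic energy between the minima at the two ends of the path at B3LYP-D3(BJ)/def2-SVP in the gas phase.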